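A: Take the bonds in `Brc1ccc([C@H:9]2[CH2:2][CH:6]=[N:7]2)cc1>>Brc1ccc(/[CH:9]=[N:7]/[CH:6]=[CH2:2])cc1`: C2-C9 breaks, C2-C6 rises to a double bond, N7-C9 rises to a double bond, and C6-N7 drops to a single bond.

B: What kind of step is that, as drawn?

A: As drawn, from left to right, this step is a four-electron ring opening of a 1-azetine.

B: And what is attached at the reacting atoms?

A: The reactant is drawn as a four-membered ring. C9 bears a hydrogen and the bromophenyl group, C2 is a methylene carbon bonded to C9 and C6, and C6 bears one hydrogen and is double-bonded to N7. N7 is bonded to C9. In the product, C9 keeps the bromophenyl group, and C2 has become the methylene end of an open chain running through C6 and N7 to C9.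

B: So C2-C9 is the one bond that breaks, and nothing forms between atoms that are apart in the reactant. The other three bonds trade between single and double. Does the breaking bond run on its own, with those three waiting, or do all four move in one motion? Start with the stretch. How long is C2-C9 at the saddle point?

A: The calculation has C2-C9 measuring 1.57 Å at the reactant end of the path and C2-C9 measuring 2.09 Å at the transition state. The optimised saddle point carries a single imaginary frequency of 649i cm-1.

B: A length tells me about one bond. How far have all four come?

A: The charges are IAO charges and the bond orders are of Wiberg's kind, in the IAO basis, at B3LYP-D3(BJ)/def2-SVP. C2-C9 has covered 44% of the way to its product bond order at the transition state, with a C2-C9 bond order of 0.57. The other three stand at a C2-C6 bond order of 1.31, an N7-C9 bond order of 1.25 and a C6-N7 bond order of 1.63.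

B: Where does that place the saddle point between the two ends, and is there anything on the way to it?

A: The transition state is central, and the path has a single stage.

B: The breaking bond joins a methylene carbon to the carbon with the bromophenyl group. Does charge collect on either of those two atoms as they part?

A: C2 carries a charge of -0.29 e on C2 at the reactant end of the path and a charge of -0.35 e on C2 at the transition state. For C9 the calculation has a charge of 0.01 e on C9 at the reactant end of the path and a charge of 0.03 e on C9 at the transition state.

B: Now the energy. How high is the climb?

A: Energies are given in free energy (harmonic, 1 atm) at ωB97X-D/def2-TZVP//B3LYP-D3(BJ)/def2-SVP in the gas phase, unless something else is named, and a barrier is counted from the reactant at its lowest located minimum. The ring opening costs a barrier of 29.3 kcal/mol in free energy (harmonic, 1 atm) above the reactant at its lowest located minimum at ωB97X-D/def2-TZVP//B3LYP-D3(BJ)/def2-SVP in the gas phase.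

B: And where does the step end, once the open chain has relaxed?

A: The step closes with a reaction energy in free energy (harmonic, 1 atm) between the separate, relaxed molecules of the two sides at ωB97X-D/def2-TZVP//B3LYP-D3(BJ)/def2-SVP in the gas phase that comes to -10.4 kcal/mol.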